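Let us begin with what the forecaster has in front of it: the structures, the bonds that change, the level and the medium, and no number from the calculation. We write the same drawing on the board: `CC(=O)N(C)[C@@H]1C[C@H:3]2[CH:5]=[CH:6][C@@H:8]1[C:1](=O)[O:4]2>>O=[C:1]=[O:4].CC(=O)N(C)[C@@H]1C[CH:3]=[CH:5][CH:6]=[CH:8]1`. As drawn, from left to right, this step is a retro-Diels-Alder loss of carbon dioxide from the bicyclic adduct of a 2-pyrone and an alkene.

Now we read the drawing slowly. The carbocycle of the adduct is a six-membered ring. C3 and C8 are its two bridgeheads, and on one side C5 and C6 lie between them, joined by a double bond. On the other side run a methylene carbon and the ring carbon that carries the amide nitrogen, and that carbon is bonded to C8. The bridge is C1, the carbonyl carbon, bonded to C8, and O4, which links C1 to C3. Two bonds break, C8-C1 and C3-O4. On the drawing, C3-C5 and C8-C6 each rise to a double bond, C6-C5 drops to a single bond, and O4-C1 rises to a double bond. That leaves the bridge as a free molecule and the ring as a conjugated diene, with the amide group still in place.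

From these structures the forecaster reasoned that a step releasing so stable a small molecule would be strongly exothermic. It reasoned that the transition state would therefore come early. The forecaster expected both breaking bonds to be stretched only moderately at that point, and it guessed a length for each. The forecaster thought that the conjugation of the new diene and the pull of the departing molecule should hold the barrier down, and it guessed a height for the climb.

Now to the calculation. It locates a saddle point with a single imaginary frequency of 471i cm-1, and the path runs in one stage. Looking at that mode, C8-C1 makes up 56% of the stretching of the two breaking bonds in the imaginary mode, and C3-O4 makes up 44% of the stretching of the two breaking bonds in the imaginary mode.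

We write up the carbon-carbon bond, with C8-C1 at 1.52 Å at the reactant end of the path and then C8-C1 at 1.75 Å at the transition state. The forecast of 2.25 Å for C8-C1 was 0.50 Å too long. We write the carbon-oxygen bond beside it, with C3-O4 at 1.45 Å at the reactant end of the path and then C3-O4 at 2.23 Å at the transition state. The forecast of 2.10 Å for C3-O4 was 0.13 Å too short, which counts as a hit.

To ask how far each bond has travelled we need a second yardstick, and we fix it now: bond orders are Wiberg bond orders in the IAO basis and charges are IAO charges, at B3LYP-D3(BJ)/def2-SVP. The saddle point has C8-C1 with a bond order of 0.62 at the transition state and C3-O4 with a bond order of 0.25. Around the ring it carries C8-C6 with a bond order of 1.25 and C5-C3 with a bond order of 1.44. Alongside these we find C6-C5 with a bond order of 1.45, and in the departing bridge O4-C1 with a bond order of 1.50. Put as progress, C8-C1 has made 34% of its change in bond order, while C3-O4 has made 72% of its change in bond order. At the transition state, C3-O4 is further along than C8-C1, and along the path C3-O4 changes before C8-C1. The two breaking bonds have made 53% of their change in bond order on average at the transition state. The blind forecast that the transition state would be early does not hold: the saddle point is central.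

We turn to energies, and the convention for them goes on the board: energies are given in electronic energy at ωB97M-V/def2-TZVP//B3LYP-D3(BJ)/def2-SVP in the gas phase, unless something else is named, and a barrier is counted from the reactant at its lowest located minimum. Across the whole step the calculation has a -2.4 kcal/mol reaction energy in electronic energy between the separate, relaxed molecules of the two sides at ωB97M-V/def2-TZVP//B3LYP-D3(BJ)/def2-SVP in the gas phase. At this level, and counted this way, the step is less exothermic than the forecaster expected. Does the surrounding medium move the climb? Here going from the gas phase to a conductor-like polarizable continuum model of acetonitrile at B3LYP-D3(BJ)/def2-SVP, in electronic energy, lowers the barrier, counted from the reactant at its lowest located minimum, by 2.3 kcal/mol. Counted the same way, going from the gas phase to a conductor-like polarizable continuum model of toluene at B3LYP-D3(BJ)/def2-SVP, in electronic energy, lowers the barrier, counted from the reactant at its lowest located minimum, by 1.2 kcal/mol.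

What remains is the height of the climb across the levels. With the saddle point and the minima on both sides kept as optimised at B3LYP-D3(BJ)/def2-SVP, the barrier in electronic energy above the reactant at its lowest located minimum in the gas phase comes to 31.2 kcal/mol at B3LYP-D3(BJ)/def2-SVP, 40.7 kcal/mol at M06-2X/6-31G(d), 39.0 kcal/mol at M06-2X/def2-TZVP, 38.3 kcal/mol at ωB97X-D/def2-SVP and 38.2 kcal/mol at ωB97M-V/def2-TZVP. The blind forecast of 34.0 kcal/mol for the barrier in electronic energy above the reactant at its lowest located minimum at ωB97M-V/def2-TZVP//B3LYP-D3(BJ)/def2-SVP in the gas phase was 4.2 kcal/mol too low.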